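`Cc1n[nH][c:4]([CH:3]2[CH2:2][CH2:7][N:6]([C:1]([C@@H]3CN(C(C)(C)C)C[C@H]3c3ccc(F)cc3F)=[O:8])[CH2:5][CH2:9]2)n1`

At one end of the drawing a methyl group sits on a triazole ring, which has a hydrogen on one of its nitrogens. The triazole carbon C4 is bonded to C3, a member of the piperidine ring. From C3 the ring runs through C2 and C7 to N6, and returns through C5 and C9. Beyond N6 lies the carbonyl carbon C1, which bears O8 and is bonded to a pyrrolidine ring. That pyrrolidine carries a tert-butyl group on its nitrogen and a phenyl ring with ortho and para fluorines on a carbon neighbouring the one bonded to C1. No bond forms or breaks: this is a piperidine ring moving out of its chair. The moving atoms are C2-C7-N6-C5-C9-C3, with N6 opposite C3. The origin of the geometries and energies is OrbMol v2, which is a neural network potential. In the chair, C4 on C3 is equatorial.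

The forecaster read N6 as an amide nitrogen, held almost flat by sharing its lone pair with the carbonyl C1. The forecaster reasoned that a flattened corner already carried small torsions, leaving the ring partway towards the eclipsed geometry that the crossing had to reach. Starting from the barrier of a plain saturated ring of that size, the forecaster took off a little, judging that the shorter carbon-nitrogen bonds and softer torsions about N6 made the path slightly easier. The costliest point, the forecaster supposed, was a half-chair-like arrangement with the torsions about C2-C3 and C9-C3, or those next to them, forced towards eclipsing, while C1 and O8 stayed coplanar with C7 and C5. The forecaster took the bulky pyrrolidine acyl group to move hardly at all, apart from a slight change in its contact with the hydrogens on C7 and C5. The forecaster judged that C4 could stay pseudo-equatorial in the twist form at little cost, unless pushed upright at the crest, and dismissed help from an internal hydrogen bond to the distant carbonyl as too stretched. Overall, the forecaster anticipated an ordinary barrier slightly below the carbocyclic value.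

The ring starts as a chair and finishes as a twist-boat. The ring's puckering amplitude moves from 0.56 Å through 0.58 Å at the transition state to 0.75 Å. At the transition state the departure from flat about N6-C1 comes to about 10°. The zero is the first minimum, in gas-phase electronic energy, if nothing else is said. The crossing carries a barrier of 6.6 kcal/mol in electronic energy. The barrier comes from a single starting conformer. The forecast of 9.8 kcal/mol for the barrier in electronic energy lay 3.2 kcal/mol too high. The potential was built to copy ωB97M-V with def2-TZVPD. Thermal corrections give 8.4 kcal/mol as the free energy of activation at 298 K (low modes after Grimme). End minus start comes to 0.8 kcal/mol in electronic energy, and the two count as level. The free energy of the step at 298 K comes to 1.4 kcal/mol. The step stops before the other chair, which was not calculated.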